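`C[C:2]([CH:1]=[CH2:9])=[CH2:8].C[CH:5]=[S:4]`

A methyl group stands on C2 of the diene `C[C:2]([CH:1]=[CH2:9])=[CH2:8]`, and C2 is bonded to the methylene end C8. C1 carries one hydrogen and is bonded to the other methylene end, C9. In `C[CH:5]=[S:4]`, C5 bears a methyl group and one hydrogen and is double-bonded to S4. The product is `C[C:2]1=[CH:1][CH2:9][S:4][C@H:5](C)[CH2:8]1`.

As drawn, from left to right, this step is a hetero-Diels-Alder reaction of a diene with a thiocarbonyl compound.

Which bonds are new on the product side? C8-C5 forms and C9-S4 forms, and these two bonds close a six-membered ring of five carbons and one sulfur.

What becomes of the double bonds of the two reactants? C8-C2 drops to a single bond, C1-C9 drops to a single bond, and C5-S4 drops to a single bond. C2-C1 rises to a double bond.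

What does C5 carry in the product? It is a stereocentre, bonded to S4, C8, a methyl group and a hydrogen, and it is drawn with one configuration.

The comparison is of electronic energies in the gas phase; each reaction energy is taken between the separate, relaxed molecules of the two sides; both levels are run on one set of geometries, from B3LYP-D3(BJ)/def2-SVP.

This step's reaction energy is -42.4 kcal/mol at M06-2X/def2-TZVP and -43.7 kcal/mol at ωB97M-V/def2-TZVP; that is a shift of -1.3 kcal/mol.

In this class, with 160 steps counted, the shift has a median of -2.8 kcal/mol, eight of ten from -4.3 kcal/mol to -1.4 kcal/mol; among those counted, this step lies over that span.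

Given a further step of the class, take 2.8 kcal/mol off its reaction energy at M06-2X/def2-TZVP to estimate the one at ωB97M-V/def2-TZVP, give or take 1.5 kcal/mol, as far as that span reaches from the median; the margin tells how well the one level can stand in for the other in this class, not how accurate either is; 1.5 kcal/mol of margin on a median of 2.8 kcal/mol is more than half: what carries to a further step is the direction of the shift more than its size.

On this step: -42.4 kcal/mol less 2.8 kcal/mol gives -45.2 kcal/mol, against -43.7 kcal/mol at ωB97M-V/def2-TZVP, 1.5 kcal/mol away, inside the margin; if the 2.8 kcal/mol is left out, the gap comes to 1.3 kcal/mol, which is less: this step fares better without the rule; since the margin is the span's longer side, a step beyond the end nearer the median can still lie inside it.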